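Which groups sit on the reacting atoms? Read them off the drawing with me: `COC(=O)[C:3](C)=[N+:1]=[N-:9].FC(F)(F)[C:7]#[CH:4]>>COC(=O)[C@:3]1(C)[N:1]=[N:9][C:7](C(F)(F)F)=[CH:4]1`. As drawn, from left to right, this step is a 1,3-dipolar cycloaddition of a diazo compound to an alkyne. On the left you have two molecules. The diazo compound `COC(=O)[C:3](C)=[N+:1]=[N-:9]` carries a methyl group and a methyl ester group on C3. C3 is doubly bonded to N1, which bears a formal plus charge, and the end nitrogen N9 bears a formal minus charge. In the alkyne `[CH:4]#[C:7]C(F)(F)F`, C7 carries the trifluoromethyl group and C4 carries a hydrogen. What stands on the right? You find one molecule, `COC(=O)[C@@:3]1(C)[CH:4]=[C:7](C(F)(F)F)[N:9]=[N:1]1`, a ring of five atoms with no formal charges. Walk round it and you meet C3, N1, N9, C7 and C4. Which bonds are new? Two bonds form: C3-C4 and N9-C7. And the old bonds? The double bond C3-N1 drops to a single bond, and the triple bond C4-C7 drops to a double bond. C3 now has four different neighbours: the methyl group, the ester group, N1 and C4. The drawing gives that centre a fixed configuration. Each reaction energy is taken between the separate, relaxed molecules of the two sides; both levels are run on one set of geometries, from B3LYP-D3(BJ)/def2-SVP; all energies are electronic energies in the gas phase. The reaction energy of this step is -43.2 kcal/mol at B3LYP/def2-SVP, -49.9 kcal/mol at B3LYP-D3(BJ)/def2-SVP: a shift of -6.7 kcal/mol. In this class, with 479 steps counted, the same change of level shifts the reaction energy by -7.3 kcal/mol in the median, by -9.5 kcal/mol to -5.5 kcal/mol in eight of ten; this step, one of those counted, lies inside that span. For a further step of this class, the estimate of the reaction energy at B3LYP-D3(BJ)/def2-SVP is the value at B3LYP/def2-SVP less 7.3 kcal/mol, allowing 2.2 kcal/mol, that span's farthest reach from its median; such a margin covers the move from one level to the other and says nothing of the error left at the second. For this step the rule yields -43.2 kcal/mol less 7.3 kcal/mol, that is -50.5 kcal/mol, where B3LYP-D3(BJ)/def2-SVP gives -49.9 kcal/mol, 0.6 kcal/mol away, inside the margin.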